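One bond has to be made and one has to be broken, and the labels on the drawn reaction name the atoms: `COc1ccccc1C[CH:7]=[O+:5][BH3-:6]>>COc1ccccc1C[CH2:7][O:5][BH2:6]`. As drawn, from left to right, this step is a hydride shift from boron to carbon in the Lewis adduct of a borane and a carbonyl compound. The bond to be made is H6-C7, and the bond to be broken is B6-H6. The reactant, `[BH3-:6][O+:5]=[CH:7]Cc1ccccc1OC`, is a single molecule: an aldehyde whose carbonyl oxygen O5 carries a borane unit. B6 is bonded to O5 and to three hydrogens, H6 among them, and the drawing gives it a formal negative charge. O5 is bonded to B6 and to C7 and carries a formal positive charge. C7 is the carbonyl carbon: it holds a double bond to O5, one hydrogen of its own and a methylene link to a benzene ring. That six-membered ring carries a methoxy group on the carbon next to the one that holds the methylene link. Neither the ring nor the methoxy group has a labelled atom, and none of their bonds changes as drawn. Read along the chain, the reacting atoms run H6, B6, O5, C7, with H6 and C7 at its two ends. H6 starts on boron and ends on carbon. In the same step C7-O5 drops to a single bond, and B6-O5 is drawn as a single bond on both sides of the arrow. The product, `[BH2:6][O:5][CH2:7]Cc1ccccc1OC`, has the new H6-C7 bond: C7 now bears two hydrogens and the methylene link, O5 is neutral and joins C7 to B6, and B6 is neutral and bears two hydrogens. Counted from the reactant at its lowest located minimum; in this class one molecule passes through the saddle point; all at B3LYP-D3(BJ)/def2-SVP in the gas phase, the geometries and harmonic frequencies too. Vibrations keep half a quantum each even at absolute zero: the zero-point energy; its change on the way to the saddle point goes into the barrier. In electronic energy 16.0 kcal/mol, with zero-point energy 15.1 kcal/mol: this reaction's correction comes to -0.9 kcal/mol. Four in five of 177 counted reactions of the class show a correction from -1.2 kcal/mol to -0.7 kcal/mol, median -0.9 kcal/mol. Among these reactions a correction of -0.9 kcal/mol brought the electronic barrier to the one with zero-point energy, within a margin of 0.3 kcal/mol, in at least four cases in five. Here: 15.1 kcal/mol with the median correction, 15.1 kcal/mol by the calculation: 0.0 kcal/mol apart, inside the margin.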